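`C(c1c[n:9]c2c(cc(C#N)cc2c1NCc1cc(Cl)c(cc1)OC)N(C)C)O.C=C[CH2:7][Br:3]`

What does it take for the ring nitrogen N9 of the substrate to bond to C7 of the allyl bromide in `C(c1c[n:9]c2c(cc(C#N)cc2c1NCc1cc(Cl)c(cc1)OC)N(C)C)O.C=C[CH2:7][Br:3]>>c1(CNc2c3cc(C#N)cc(c3[n+:9]([CH2:7]C=C)cc2CO)N(C)C)ccc(c(Cl)c1)OC.[Br-:3]`?

The step is a displacement of halide from an alkyl halide by the ring nitrogen of a pyridine-type ring.

The drawn structures frame the questions. N9 stands in a six-membered ring fused to a second six-membered ring, and it carries no hydrogen and no formal charge. One neighbour of N9 is a ring carbon bearing hydrogen, and the next ring carbon beyond it bears the hydroxymethyl group. The other neighbour of N9 is a fusion carbon, which is joined to the ring carbon bearing the dimethylamino group. C7 is a methylene carbon, bonded to Br3 and to the vinyl group. N9-C7 forms and C7-Br3 breaks, and the products are a cation with a formal positive charge on N9 and bromide.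

How long are these two bonds at the saddle point, and what are their bond orders? How straight is the line through N9, C7 and Br3? Which partner gives up charge?

For reference, the calculation gives C7-Br3 measuring 1.97 Å at the path's start and N9-C7 measuring 1.48 Å at the product end. The saddle point shows N9-C7 at 1.92 Å and C7-Br3 at 2.68 Å at the saddle. For the next two questions, GFN2-xTB yielded the Wiberg bond orders and the charges. The optimised structure has an N9-C7 bond order of 0.43 at the saddle and a C7-Br3 bond order of 0.35. The three reacting atoms stand with N9-C7-Br3 at 158° in the transition structure. As for the partners, the substrate has given up charge at the saddle point, and the allyl bromide has taken up charge at the saddle point.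

How high, then, is this step? In what comes next, the measure is gas-phase free energy (298 K and 1 atm, Grimme's treatment of low modes), from the isolated molecules, if nothing else is said. Both energies and geometries were taken from a neural network potential named OrbMol v2. This step carries a 36.2 kcal/mol barrier. The path started from a single starting conformer. The potential was built to copy ωB97M-V with def2-TZVPD.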